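Question: for the step `C[O:8][NH:1][N:7](O)[NH:2]C>>C[O:8][N:7](O)[NH:1][NH:2]C`, how high is the barrier, how long are the two breaking bonds at the saddle point, and where on the path does the saddle point lie?

On seeing the structures, the forecaster pictured an exchange of two groups across the bond between N1 and N7. The drawn structures show what that means. In the reactant `C[O:8][NH:1][N:7](O)[NH:2]C` the methoxy oxygen O8 is bonded to N1 and the methylamino nitrogen N2 is bonded to N7. In the product `C[O:8][N:7](O)[NH:1][NH:2]C` O8 is bonded to N7 and N2 to N1, while the hydroxyl group stays on N7 and N1 stays joined to N7. Two bonds break, N7-N2 and N1-O8, and two bonds form, N1-N2 and N7-O8. The reacting atoms make a ring of four atoms at the transition state.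

The forecaster reasoned that bridging an oxygen and a nitrogen over one nitrogen-nitrogen bond in a single event should be costly. It thought that both migrating atoms would sit in partly bonded positions with poorly oriented lone pairs, and that the lone pairs of the four ring atoms would repel one another. The forecaster judged that the methyl groups and the hydroxyl group would give no strong polar help, so it expected a barrier well beyond that of a rotation or an inversion. The forecaster argued that reactant and product carry the same three groups on the same chain of three nitrogens, so the reaction energy should lie close to zero. From that it inferred that the transition state should stand midway on the path, with breaking and forming bonds expected to be alike in partial length. For the two breaking bonds the forecaster assumed a stretch of like size, and it guessed that N7-N2 would be the slightly longer one since it thought nitrogen-nitrogen bonds of this sort to be weaker.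

Now the answer from the calculation, beginning with geometry. The nitrogen-nitrogen bond that breaks starts as N7-N2 measuring 1.40 Å at the reactant end of the path. The optimised saddle point has N7-N2 measuring 1.76 Å at the transition state. On this length, the forecast of 1.83 Å for N7-N2 was 0.07 Å too long, which counts as a hit. The nitrogen-oxygen bond that breaks starts as N1-O8 measuring 1.41 Å at the reactant end of the path, and the saddle point shows N1-O8 measuring 2.06 Å at the transition state. The forecast of 1.80 Å for N1-O8 was 0.26 Å too short. The guess that N7-N2 would be the slightly longer breaking bond did not hold, as N1-O8 is the longer one at the saddle point. The two forming bonds appear there as N1-N2 measuring 1.67 Å and N7-O8 measuring 2.28 Å. The saddle point is marked by a single imaginary frequency of 866i cm-1.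

The next question is how far each bond has come. For what follows, by bond order is meant the Wiberg bond order in the IAO basis, by charge the IAO charge, at B3LYP-D3(BJ)/def2-SVP. Among the breaking bonds, N1-O8 stands at 75% of its change in bond order at the transition state, while N7-N2 stands at 46% of its change in bond order. Among the forming bonds, N1-N2 stands at 60% of its change in bond order, and N7-O8 stands at 11% of its change in bond order. Over all of them, the four forming and breaking bonds have made 48% of their change in bond order on average. As to the place of the saddle point on the path, the blind forecast that the transition state would be central holds: the transition state is central. The oxygen deserves a look at its charge: the calculation finds -0.30 e on O8 at the reactant end of the path and -0.61 e on O8 at the transition state. As for the sequence, along the path N7-O8 lags behind N1-O8, and the path has a single stage.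

Last comes the energy. By way of convention, the level is ωB97M-V/def2-TZVP//B3LYP-D3(BJ)/def2-SVP in the gas phase and the energies are given in electronic energy, unless something else is named; a barrier is counted from the minimum at the reactant end of the path. The two ends of the path are separated by a 3.0 kcal/mol reaction energy in electronic energy between the minima at the two ends of the path at ωB97M-V/def2-TZVP//B3LYP-D3(BJ)/def2-SVP in the gas phase. Two other functionals were tried on the same structures: one gives a 77.1 kcal/mol barrier in electronic energy above the minimum at the reactant end of the path at B3LYP-D3(BJ)/def2-SVP in the gas phase. The other gives an 87.5 kcal/mol barrier in electronic energy above the minimum at the reactant end of the path at M06-2X/def2-TZVP//B3LYP-D3(BJ)/def2-SVP in the gas phase. The climb to the four-membered saddle point comes out as an 84.4 kcal/mol barrier in electronic energy above the minimum at the reactant end of the path at ωB97M-V/def2-TZVP//B3LYP-D3(BJ)/def2-SVP in the gas phase. Regarding that height, the blind forecast of 52.0 kcal/mol for the barrier in electronic energy above the minimum at the reactant end of the path at ωB97M-V/def2-TZVP//B3LYP-D3(BJ)/def2-SVP in the gas phase was 32.4 kcal/mol too low.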